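How high is the barrier of this step, when one saddle point can be quoted as several different numbers?

Start with the bonds to be made and broken in `CCC[C:4](=[O:7])[N:6](C)[SiH:2](C)C>>CCC/[C:4]([O:7][SiH:2](C)C)=[N:6]\C`: Si2-O7 forms and Si2-N6 breaks. In the drawing, C4-O7 drops to a single bond and N6-C4 rises to a double bond. C4 keeps its propyl chain, N6 keeps its methyl group, and Si2 keeps its hydrogen and two methyl groups throughout. The step drawn here, read from left to right, is a 1,3-shift of a silyl group from nitrogen to oxygen.

That leaves some open questions. How high does the saddle point stand above the reactant? How far does that height move from one kind of energy to the next? And how far does it move when the geometries stay put and the level of theory changes?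

We need a convention before any number means anything. The setting, unless another is named: electronic energy, ωB97M-V/def2-TZVP//B3LYP-D3(BJ)/def2-SVP, the gas phase; a barrier is measured from the reactant at its lowest located minimum.

On that footing, the calculation gives a 15.0 kcal/mol barrier in electronic energy above the reactant at its lowest located minimum at ωB97M-V/def2-TZVP//B3LYP-D3(BJ)/def2-SVP in the gas phase. Now walk along the kinds of energy, one at a time. Taking in the zero-point term, the step has a 14.4 kcal/mol barrier in electronic energy with zero-point energy above the reactant at its lowest located minimum at ωB97M-V/def2-TZVP//B3LYP-D3(BJ)/def2-SVP in the gas phase. Enthalpy comes next, and there the step has a 14.1 kcal/mol barrier in enthalpy above the reactant at its lowest located minimum at ωB97M-V/def2-TZVP//B3LYP-D3(BJ)/def2-SVP in the gas phase.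

The next quantity is the one that enters the rate constant of a step: the gap between the saddle point and the reactant once thermal motion at a given temperature is counted in. For this step the calculation finds a 14.3 kcal/mol barrier in free energy (harmonic, 1 atm) above the reactant at its lowest located minimum at ωB97M-V/def2-TZVP//B3LYP-D3(BJ)/def2-SVP in the gas phase. Changing the treatment of the low modes, the step has a 14.6 kcal/mol barrier in free energy (low modes after Grimme, 1 atm) above the reactant at its lowest located minimum at ωB97M-V/def2-TZVP//B3LYP-D3(BJ)/def2-SVP in the gas phase. The standard state is the remaining choice, and here the step has a 14.3 kcal/mol barrier in free energy (harmonic, 1 M) above the reactant at its lowest located minimum at ωB97M-V/def2-TZVP//B3LYP-D3(BJ)/def2-SVP in the gas phase, or a 14.6 kcal/mol barrier in free energy (low modes after Grimme, 1 M) above the reactant at its lowest located minimum at ωB97M-V/def2-TZVP//B3LYP-D3(BJ)/def2-SVP in the gas phase.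

Now hold the structures fixed and change only the level of theory. On the geometries optimised at B3LYP-D3(BJ)/def2-SVP, the saddle point's and those of the minima on both sides, the barrier in electronic energy above the reactant at its lowest located minimum in the gas phase comes to 17.3 kcal/mol at B3LYP-D3(BJ)/def2-SVP, 15.1 kcal/mol at B3LYP/6-31G(d), 15.9 kcal/mol at PBE0-D3(BJ)/def2-SVP, 17.4 kcal/mol at ωB97X-D/def2-SVP and 15.0 kcal/mol at ωB97M-V/def2-TZVP.

Each of those values can also be read as a shift, one level at a time. Set against B3LYP-D3(BJ)/def2-SVP, B3LYP/6-31G(d)//B3LYP-D3(BJ)/def2-SVP lowers the barrier, counted from the reactant at its lowest located minimum, by 2.2 kcal/mol, both in electronic energy in the gas phase. In the same way, set against B3LYP-D3(BJ)/def2-SVP, PBE0-D3(BJ)/def2-SVP//B3LYP-D3(BJ)/def2-SVP lowers the barrier, counted from the reactant at its lowest located minimum, by 1.4 kcal/mol, both in electronic energy in the gas phase. The remaining comparison is this one: set against B3LYP-D3(BJ)/def2-SVP, ωB97X-D/def2-SVP//B3LYP-D3(BJ)/def2-SVP moves the barrier, counted from the reactant at its lowest located minimum, by 0.1 kcal/mol, which counts as about the same, both in electronic energy in the gas phase.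

Where does the step lead, once silicon stands on O7? The step has a 4.4 kcal/mol reaction energy in electronic energy between the minima at the two ends of the path at ωB97M-V/def2-TZVP//B3LYP-D3(BJ)/def2-SVP in the gas phase. The path also has a 6.2 kcal/mol reaction energy in electronic energy between the minima at the two ends of the path at B3LYP-D3(BJ)/def2-SVP in the gas phase.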